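To find the bonds that have to be made and broken, you read them off the atom labels of this reaction: `[CH3:6][OH:4].COC[C:5](c1cccc(Cl)c1)=[O:8]>>[CH2:6]=[O:4].COC[C@H:5](c1cccc(Cl)c1)[OH:8]`. As drawn, from left to right, this step is an uncatalysed transfer of two hydrogens from an alcohol to a carbonyl group. Two bonds have to be made, H6-C5 and H4-O8, and two have to be broken, H6-C6 and O4-H4. What is each molecule? On the left stands methanol, `CO`, and beside it a ketone, `COCC(=O)c1cccc(Cl)c1`.

Which atoms of methanol take part? C6 is its carbon and O4 its oxygen. C6 carries H6 and two further hydrogens that stay where they are, and O4 carries H4. What sits at the ketone? C5 is the carbonyl carbon and O8 the carbonyl oxygen. C5 bears two carbon groups: a methoxymethyl group and a benzene ring with a chlorine at the meta position. Neither group has a bond on the list of changes.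

Where does each hydrogen go? You can trace both from the labels: H6 passes from C6 to C5, and H4 passes from O4 to O8. The hydrogen taken from carbon arrives on carbon, and the hydrogen taken from oxygen arrives on oxygen.

What is new on the right? C6-O4 rises to a double bond, and the methanol has become formaldehyde, `[CH2:6]=[O:4]`. C5-O8 drops to a single bond, and the ketone has become the alcohol `COC[C@@H:5]([OH:8])c1cccc(Cl)c1`. C5 now bears the former H6 and a hydroxyl group, O8 with the former H4, beside its two carbon groups, and it is drawn with one definite configuration.

Electronic energies in the gas phase, barriers from the separated molecules; both levels on geometries from B3LYP-D3(BJ)/def2-SVP. +1.0 kcal/mol: by so much this step's barrier moves from M06-2X/def2-TZVP, 29.8 kcal/mol, to ωB97M-V/def2-TZVP, 30.8 kcal/mol. Eight of ten of the 92 steps of its class computed alike show a move between +0.9 kcal/mol and +1.6 kcal/mol, with a median of +1.3 kcal/mol: this step lies inside that span. For a next step of this class computed alike: add the class's median to the barrier at M06-2X/def2-TZVP and allow for 0.4 kcal/mol: in eight of ten or more of these steps the sum lay that near the barrier at ωB97M-V/def2-TZVP. For this step too the sum came within the allowance: 31.1 kcal/mol, 0.3 kcal/mol from its barrier at ωB97M-V/def2-TZVP; with nothing added the two barriers lie 1.0 kcal/mol apart; this step is one of the 92 steps counted.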